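Question: for the fragmentation `C/[C:7](=[N:8]/[C:5](=O)C#N)[CH:6]=O>>C[C:7]#[N:8].N#C[C:5](=O)[CH:6]=O`, what would a reader of the structures alone forecast for the barrier, for two of the changing bonds and for the position of the transition state, and what does the calculation give?

The forecaster could see the drawn structures, the list of bonds that change, the level and the medium. No number of the calculation was in view. The reactant is `C/[C:7](=[N:8]/[C:5](=O)C#N)[CH:6]=O`. In it N8 carries the acyl carbon C5, which bears a carbonyl oxygen and a cyano group, and C7 carries a methyl group and the formyl carbon C6. The products are `C[C:7]#[N:8]` and `N#C[C:5](=O)[CH:6]=O`. Between the two sides C5-C6 forms, C7-C6 breaks and C5-N8 breaks. The reacting atoms C5, N8, C7 and C6 form a ring of four atoms at the transition state.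

The forecaster reasoned that the orbitals of the breaking and forming bonds could not align comfortably in a ring of four, so it expected a costly step. It thought that the cyano group and the carbonyl oxygen on C5 would help this carbon detach from N8. It reasoned that the oxygen on C6 could accept electron density as C7-C6 loosened. These features were expected to moderate the cost. The forecaster pictured the acyl carbon roughly between the nitrogen and the carbon, so the new C5-C6 contact was expected to be long and the C7-C6 bond was expected to be stretched. The forecaster assumed an energy-releasing step that would pull the transition state toward the reactant side, but it reasoned that the amount of bond reorganisation would keep it balanced. The guess was a central transition state.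

Now the geometry. At the saddle point the calculation gives lengths of 2.03 Å for C5-C6 and 2.24 Å for C7-C6 and 1.72 Å for C5-N8 at the transition state. On the two bonds to C6: C5-C6 at the transition state, 2.03 Å, is shorter than C7-C6, 2.24 Å.

How far has each bond changed? A convention is needed here: charges are IAO charges and bond orders are Wiberg bond orders in the IAO basis, at B3LYP-D3(BJ)/def2-SVP on the data set's geometries. The calculation gives a bond order of 0.36 for C5-C6 at the transition state, a bond order of 0.22 for C7-C6 and a bond order of 0.53 for C5-N8. The bond that becomes the triple bond of the nitrile shows a bond order of 2.25 for C7-N8. In shares of the change, C5-C6 stands at 39% of its change in bond order, and C7-C6 stands at 77% of its change in bond order. For the third bond, C5-N8 stands at 54% of its change in bond order. Over the ring, on average the three forming and breaking bonds stand at 57% of their change in bond order.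

How high is the saddle point? A word on the energies: unless something else is named, an energy here is an electronic energy at B3LYP-D3/TZVP in the gas phase, and a barrier is counted from the reactant as the data set optimised it on its own. The energies are the RGD1 data set's own, at B3LYP-D3/TZVP; the set assigned the saddle point to this reaction with a trained classifier and reports no path followed from it at a DFT level; bond orders and charges are ours, at B3LYP-D3(BJ)/def2-SVP on the data set's geometries. The calculation gives a 79.2 kcal/mol barrier in electronic energy at B3LYP-D3/TZVP in the gas phase (above the reactant as the data set optimised it on its own). For the two sides it gives a reaction energy in electronic energy at B3LYP-D3/TZVP in the gas phase (between the molecules of the two sides, each as the data set optimised it on its own) that comes to 11.4 kcal/mol. The calculation thus puts the separate products above the reactant, so the guess of an energy-releasing step does not hold at this level. For the back reaction it gives a reverse barrier of 67.8 kcal/mol in electronic energy at B3LYP-D3/TZVP in the gas phase (above the separate products, each as the data set optimised it on its own).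

The verdicts come item by item. On the barrier: the blind forecast of 40.0 kcal/mol for the barrier in electronic energy at B3LYP-D3/TZVP in the gas phase (above the reactant as the data set optimised it on its own) was 39.2 kcal/mol too low. On the forming bond: the blind forecast of 2.05 Å for C5-C6 at the transition state was 0.02 Å too long, which counts as a hit. On the breaking bond to C6: the forecast of 1.90 Å for C7-C6 was 0.34 Å too short. On the position of the transition state: the blind forecast that the transition state would be central holds: this is a central transition state.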